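I start with what sits on the atoms that react, in the reaction as drawn: `c1ccc(-[c:2]2[n:1][cH:8][cH:6][n:4][n:10]2)cc1.CS[CH:9]=[CH2:11]>>CS[C@@H:9]1[C@:2]2(c3ccccc3)[N:1]=[CH:8][C@@H:6]([N:4]=[N:10]2)[CH2:11]1`. On the left stands a six-membered ring of three nitrogens and three carbons, with a phenyl group on one of its carbons. That carbon is C2, and it carries no hydrogen. Its ring neighbours are the nitrogens N1 and N10. Across the ring from it lies C6, which carries a hydrogen and has N4 and C8 as neighbours. C8 also carries a hydrogen and joins on to N1. N4 and N10 are bonded to each other, so the ring holds one nitrogen-nitrogen bond. The other molecule is a small alkene. Its C9 carries one hydrogen and a methylthio group, attached through sulfur, and its C11 is a plain methylene end with two hydrogens.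

As drawn, from left to right, this step is a Diels-Alder reaction of an azine with an alkene.

Now the bookkeeping, atom by atom. Two new bonds form: C2-C9 and C6-C11. The ring carbon with the phenyl group ends up bonded to the alkene carbon with the methylthio group, and the ring carbon with the hydrogen ends up bonded to the methylene end. C2 then carries four groups: the phenyl group, N1, N10 and C9. C9 keeps its hydrogen and its methylthio group, and C6 keeps its hydrogen.

No bond is drawn as breaking, and all three nitrogens stay in the product. The bonds around the ring are redrawn, though. N1-C8 rises to a double bond. N10-N4 rises to a double bond. C2-N1 drops to a single bond, C2-N10 drops to a single bond, C8-C6 drops to a single bond and N4-C6 drops to a single bond. On the alkene side, C9-C11 drops to a single bond.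

The product is a bridged ring system. C2 and C6 are the bridgeheads, and three bridges of two atoms each run between them: N1 and C8, N10 and N4, C9 and C11. The phenyl group stands on the bridgehead C2, and the methylthio group stands on C9, directly bonded to that bridgehead.

Energies are electronic, at B3LYP-D3(BJ)/def2-SVP in the gas phase, counted from the complex of the two partners; how far a bond has come means the share made of its change in Wiberg bond order between the path's two ends. The step has a barrier of 22.8 kcal/mol and a reaction energy of -1.1 kcal/mol. At the saddle point C2-C9 measures 2.50 Å (bond order 0.22) and C6-C11 measures 1.91 Å (bond order 0.54). There the two forming bonds have come 40% of their way on the mean; in its class, 422 steps computed alike, the median is 42% and eight of ten lie between 39% and 45%: this step lies at the lower edge of that span, within a point of its end. These steps split at their median reaction energy, -5.7 kcal/mol: the more downhill half has its saddle points at a median of 41%, the other half at 44%: in this class the bonds have come less far at the saddle points of the more downhill steps; this step is of the less downhill half. Beside two other classes computed alike, from the most downhill on, each with its median reaction energy and the median of how far the bonds have come at its saddle points: a 1,3-dipolar cycloaddition of a diazo compound to an alkyne, 277 steps: -44.4 kcal/mol, 26%; a transfer of two hydrogens from formic acid to a carbonyl group, drawn as one step, 198 steps: -17.6 kcal/mol, 42%; this step's class, 422 steps: -5.7 kcal/mol, 42%. On a next step of this step's class allow for 3 points to either side of the class's median: eight of ten or more of its steps lie within that; less far the more downhill that next step is. On the same geometries the more reliable ωB97M-V/def2-TZVP gives this step a reaction energy of -8.7 kcal/mol. At ωB97M-V/def2-TZVP the median reaction energy for this step's class would be about -12 kcal/mol in place of -5.7 kcal/mol.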